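The bonds to be made and broken in this case take their atom labels from the reaction `O=c1o[cH:5][cH:6][cH:1][cH:4]1.O=[N+]([O-])/[CH:9]=[CH:2]/C(F)(F)F>>O=C1O[C@H:5]2[CH:6]=[CH:1][C@@H:4]1[C@@H:2](C(F)(F)F)[C@@H:9]2[N+](=O)[O-]`. As drawn, from left to right, this step is a Diels-Alder reaction of a 2-pyrone with an alkene.

Two bonds form, C4-C2 and C5-C9, and no bond breaks. The pyrone `O=c1o[cH:5][cH:6][cH:1][cH:4]1` is a six-membered ring of five carbons and one oxygen. The ring oxygen is bonded to C5 and to an unlabelled carbonyl carbon, and that carbonyl carbon is bonded to C4. C5, C6, C1 and C4 each carry one hydrogen, with double bonds drawn at C6-C5 and C4-C1 and a single bond at C1-C6. The alkene `O=[N+]([O-])/[CH:9]=[CH:2]/C(F)(F)F` has C2-C9 as its double bond: C9 carries the nitro group and one hydrogen, and C2 carries the trifluoromethyl group and one hydrogen. The new bonds pair the ring carbon beside the carbonyl carbon, C4, with the trifluoromethyl-bearing C2, and the ring carbon beside the ring oxygen, C5, with the nitro-bearing C9.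

The product `O=C1O[C@H:5]2[CH:6]=[CH:1][C@@H:4]1[C@@H:2](C(F)(F)F)[C@@H:9]2[N+](=O)[O-]` is a bridged bicyclic lactone. C4 and C5 are its bridgeheads, joined by three bridges of two atoms each: the carbonyl carbon with the ring oxygen, C1 with C6, and C2 with C9. C1-C6 rises to a double bond, while C6-C5, C4-C1 and C2-C9 each drop to a single bond. C4, C5, C2 and C9 are each drawn as stereocentres bearing one hydrogen.

Reaction energies are differences between the separate, relaxed molecules of the two sides; electronic energies in the gas phase are used throughout; the geometries come from B3LYP-D3(BJ)/def2-SVP and stay the same at both levels. This step's reaction energy is -30.9 kcal/mol at B3LYP-D3(BJ)/def2-SVP and -21.8 kcal/mol at B3LYP-D3(BJ)/def2-TZVP; the shift is +9.1 kcal/mol. Over 317 counted steps of this class, the median shift is +7.0 kcal/mol, with eight of ten between +6.2 kcal/mol and +8.4 kcal/mol; this step is among those counted and lies over that span. Given a further step of the class, the reaction energy at B3LYP-D3(BJ)/def2-TZVP is estimated as the one at B3LYP-D3(BJ)/def2-SVP plus 7.0 kcal/mol, with a margin of 1.4 kcal/mol, that span's farthest reach from its median; what the margin covers is the shift's spread among the counted steps, not the error of either level. This step by the rule: -30.9 kcal/mol plus 7.0 kcal/mol comes to -23.9 kcal/mol; the value computed at B3LYP-D3(BJ)/def2-TZVP is -21.8 kcal/mol, 2.1 kcal/mol away, outside the margin. This step's reaction energy is better taken from ωB97M-V/def2-TZVP, which on the same geometries gives -34.6 kcal/mol.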